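`C[CH2:9][OH:1].FC(F)[C:5](C(F)(F)F)=[O:8]`

H9-C5 and H1-O8 are the bonds to make, H9-C9 and O1-H1 the bonds to break, and you can read all four off this drawing: `C[CH2:9][OH:1].FC(F)[C:5](C(F)(F)F)=[O:8]>>C[CH:9]=[O:1].FC(F)[C@@H:5](C(F)(F)F)[OH:8]`. The step drawn here, read from left to right, is an uncatalysed transfer of two hydrogens from an alcohol to a carbonyl group. What are the two molecules on the left? You have ethanol, `C[CH2:9][OH:1]`, and a ketone, `[O:8]=[C:5](C(F)F)C(F)(F)F`. In ethanol, C9 carries a methyl group, O1, H9 and one further hydrogen, and O1 carries H1. In the ketone, C5 is double-bonded to O8 and carries a difluoromethyl group and a trifluoromethyl group. Where do the two hydrogens go? H9 passes from carbon to carbon, and H1 passes from oxygen to oxygen. What becomes of the two carbon-oxygen bonds? C9-O1 rises to a double bond, and C5-O8 drops to a single bond. On the right you find acetaldehyde, `C[CH:9]=[O:1]`, in which O1 is the carbonyl oxygen on C9. Beside it stands an alcohol, `[OH:8][C@@H:5](C(F)F)C(F)(F)F`, in which C5 bears four different groups: the former H9, the hydroxyl oxygen O8 and the two fluorinated groups. The drawing gives that carbon one definite configuration. The geometries are those optimised in the gas phase, and a solvent model enters by single-point energies on them; barriers are heights above the separated molecules; one level serves throughout, B3LYP-D3(BJ)/def2-SVP, and the energies are electronic. This step has a barrier of 9.1 kcal/mol in the gas phase and one of 11.7 kcal/mol in a conductor-like polarizable continuum model of acetonitrile, a shift of +2.6 kcal/mol with the change of medium. In the class as counted, 249 steps, a median shift of +2.4 kcal/mol is found, and a span of +1.7 kcal/mol to +3.0 kcal/mol for eight of ten; this step belongs to those counted and lies within that span. When a further step of the class is taken up, its barrier in the gas phase plus 2.4 kcal/mol stands for the one in the conductor-like model of acetonitrile; the margin that goes with the estimate is 0.7 kcal/mol, the farthest that the span runs from its median; the margin speaks of the shift alone and leaves open whether the continuum model is right. Worked through for this step, 9.1 kcal/mol plus 2.4 kcal/mol equals 11.5 kcal/mol; the barrier computed in the conductor-like model of acetonitrile is 11.7 kcal/mol, a distance of 0.2 kcal/mol, inside the margin; with nothing added the gap would be 2.6 kcal/mol. On the same geometries the more reliable ωB97M-V/def2-TZVP gives this step a gas-phase barrier of 19.5 kcal/mol.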